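The forecaster's first thought was that the three-atom unit of one molecule and the triple bond of the other would close a ring in one pass. As drawn, partner A is `CC(=O)[C:8]#[N+:6][O-:4]`, which bears O4, N6 and C8, and partner B is `[CH:7]#[C:2]B(OC)OC`, which bears C2 and C7. The acetyl group stands on C8, the boron group with its two methoxy groups on C2, and C7 bears the one hydrogen of the alkyne. In the product `COB(OC)[c:2]1[cH:7][c:8](C(C)=O)[n:6][o:4]1` a ring of five atoms holds O4, N6, C8, C7 and C2. The two new bonds are C8-C7 and O4-C2.

Which contact would count for more on the way up? The forecaster reasoned that the acetyl group would make the carbon end of the three-atom unit its electrophilic site. It mistakenly thought that the boron group would draw density from its own carbon and that the terminal carbon would be left as the nucleophilic end of the alkyne; as a π acceptor, the boron group in fact makes the terminal carbon the electrophilic end. The forecaster concluded that the carbon-carbon contact should be the stronger one, and it expected the carbon-oxygen distance to be clearly the longer of the two at the saddle point.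

How high would the climb be? The forecaster argued that withdrawing groups on both molecules would spoil the orbital match somewhat and that this should add to the barrier. It also reasoned that the acyl-bearing molecule would be reactive by nature and that the gain on closing the ring should keep the barrier down. With both new bonds still long, the forecaster pictured a transition state that would come early on the path.

Now to the optimised saddle point, where the reacting atoms form a ring of five atoms. Its character as a saddle point rests on a single imaginary frequency of 366i cm-1. The carbon-carbon contact comes out with C8-C7 at 2.15 Å at the transition state. On this distance, the forecast of 2.20 Å for C8-C7 came out 0.05 Å too long, which counts as a hit.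

The other contact is that of oxygen with the boron-bearing carbon. The same structure has O4-C2 at 2.72 Å. The forecast of 2.55 Å for O4-C2 came out 0.17 Å too short. For scale, the closed ring shows C8-C7 at 1.42 Å at the product end of the path and O4-C2 at 1.37 Å.

What moves in the imaginary mode? In the calculation, of the stretching of the two forming bonds in the imaginary mode, C8-C7 makes up 84%. As for the sequence, along the path O4-C2 lags behind C8-C7, and the path has a single stage.

How far has the bonding changed at this point? A word on terms is needed: by bond order is meant the Wiberg bond order in the IAO basis, by charge the IAO charge, at B3LYP-D3(BJ)/def2-SVP. The analysis finds that the bond order of O4-C2 at the transition state, 0.11, is smaller than that of C8-C7, 0.26. The bonds already present in the two molecules can be asked about as well. The alkyne keeps a C7-C2 bond order of 2.64 at the transition state, while the three-atom unit shows a C8-N6 bond order of 2.07 and an N6-O4 bond order of 1.47.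

Where on the path does that place the saddle point? Counted as progress, C8-C7 stands at 21% of its change in bond order, and O4-C2 stands at 10% of its change in bond order. The structure also has a synchronicity of 0.64 at the transition state. Regarding its place on the path, the blind forecast that the transition state would be early holds: this is an early transition state.

What do the frontier orbitals of the separate molecules look like? Here the gap from the HOMO of partner B to the LUMO of partner A at B3LYP-D3(BJ)/def2-SVP, 5.4 eV, is smaller than the gap from the HOMO of partner A to the LUMO of partner B at B3LYP-D3(BJ)/def2-SVP, 7.2 eV.

The energies remain. By convention, energies are given in electronic energy at ωB97M-V/def2-TZVP//B3LYP-D3(BJ)/def2-SVP in the gas phase, unless something else is named, and a barrier is counted from the complex of the two partners. The end of the path is marked by a reaction energy in electronic energy between the minima at the two ends of the path at ωB97M-V/def2-TZVP//B3LYP-D3(BJ)/def2-SVP in the gas phase that comes to -79.4 kcal/mol. A continuum can be put around the structures, and going from the gas phase to the SMD (solvation model based on density) continuum model of acetonitrile at B3LYP-D3(BJ)/def2-SVP, in electronic energy, moves the barrier, counted from the complex of the two partners, by 1.0 kcal/mol, which counts as about the same. The choice of functional can be tested on the same geometries. One such test yields a barrier in electronic energy above the complex of the two partners at B3LYP-D3(BJ)/def2-SVP in the gas phase that comes to 9.0 kcal/mol, and another yields a barrier in electronic energy above the complex of the two partners at ωB97X-D/def2-TZVP//B3LYP-D3(BJ)/def2-SVP in the gas phase that comes to 12.6 kcal/mol.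

The reference value for the climb from the complex is a barrier in electronic energy above the complex of the two partners at ωB97M-V/def2-TZVP//B3LYP-D3(BJ)/def2-SVP in the gas phase that comes to 11.9 kcal/mol. For that height, the blind forecast of 11.0 kcal/mol for the barrier in electronic energy above the complex of the two partners at ωB97M-V/def2-TZVP//B3LYP-D3(BJ)/def2-SVP in the gas phase came out 0.9 kcal/mol too low, which counts as a hit.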